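`CC(C)(C)[C@H:4]1[C:6](C)=[CH:9][O:8]1`

A tert-butyl group and a hydrogen sit on C4, a methyl group sits on C6, and C9 carries a hydrogen, all read from `CC(C)(C)[C@H:4]1[C:6](C)=[CH:9][O:8]1>>CC(C)(C)/[CH:4]=[C:6](/C)[CH:9]=[O:8]`. The step drawn here, read from left to right, is a four-electron ring opening of a 2H-oxete. The reactant is a four-membered ring of C4, C6, C9 and O8, with a double bond between C6 and C9 and a stereocentre at C4. The product is an open-chain unsaturated aldehyde. O8-C4 breaks. C6-C4 rises to a double bond, C9-C6 drops to a single bond, and O8-C9 rises to a double bond. C9 is the aldehyde carbon of the product. C4 is no stereocentre in the product, whose drawing places the tert-butyl group on C4 and the methyl group on C6 on opposite sides of the double bond between those two carbons. The structures are the gas-phase ones throughout, and a solvent model is laid on them in single-point calculations; as its zero a barrier has the reactant at its lowest located minimum; all barriers rest on electronic energies from B3LYP-D3(BJ)/def2-SVP. From the gas phase to a conductor-like polarizable continuum model of toluene this step's barrier goes from 29.6 kcal/mol to 28.9 kcal/mol: the change of medium shifts the barrier by -0.7 kcal/mol. Taking the 318 counted steps of the class together, the same change of medium shifts the barrier by -0.9 kcal/mol in the median, and by -1.3 kcal/mol to -0.4 kcal/mol in eight of ten; this step is one of the counted; it lies within that span. For a further step that belongs to this class, the barrier in the gas phase less 0.9 kcal/mol serves as the estimate of the one in the conductor-like model of toluene; the margin that goes with the estimate is 0.5 kcal/mol, the farthest that the span runs from its median; the margin tells how well the one medium's barrier can stand in for the other's, nothing on the continuum model's accuracy; the margin of this class is larger than half of its median shift (0.5 kcal/mol against 0.9 kcal/mol): in eight of ten counted steps the barrier shifts the same way, by -1.3 kcal/mol at one end and -0.4 kcal/mol at the other. With this step's own numbers the rule reads 29.6 kcal/mol less 0.9 kcal/mol, or 28.7 kcal/mol, and the calculation in the conductor-like model of toluene has 28.9 kcal/mol; the gap, 0.2 kcal/mol, lies inside the margin; had nothing been taken off, 0.7 kcal/mol would lie between the two.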